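Let us begin with what the forecaster could see, and what it could not. It had the structures, the list of bonds that change, the level, the medium and the questions to answer. It had no number from the calculation, so it knew no energy, no distance and no bond order. You start from the same place, with this reaction: `CC(=O)OC[C:1]1=[CH:2][C:8](=O)[C:7]1(C)C>>CC(=O)OC[C:1]([CH:2]=[C:8]=O)=[C:7](C)C`.

As drawn, from left to right, this step is an electrocyclic ring opening of a cyclobutenone to a vinylketene.

What can you read off the drawing? The reactant holds a four-membered ring. C1 and C2 share the double bond of that ring, C8 bears the carbonyl oxygen and C7 bears two methyl groups. C1 also carries a methylene group, and that methylene is linked to the oxygen of an ester group. Now follow the bonds. C8-C7 breaks, C8-C2 rises to a double bond, C1-C7 rises to a double bond and C2-C1 drops to a single bond.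

How high should the barrier be? The forecaster reasoned that the two methyl groups on C7 would cost a little, because one of them would have to rotate inward toward the ketene. The forecaster judged that the ester-bearing group on C1 would have a small influence, because its saturated carbon would neither conjugate with the forming diene nor donate strongly. The forecaster thought that the carbonyl oxygen on C8 would stabilise the developing ketene, and that this would keep the barrier out of the higher range expected for plain cyclobutenes. From these points the forecaster inferred a figure for the barrier.

And the breaking bond, how long should it be at the transition state? The forecaster pictured C8-C7 as stretched well beyond a single bond but still short of separation.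

Where on the path should that transition state sit? The forecaster reasoned that the product would be a relatively high-energy ketene. The forecaster expected the step to be close to thermoneutral or mildly endothermic in electronic energy, so the transition state should be central.

Now to the calculation. Barriers are counted from the reactant at its lowest located minimum; unless something else is named they are given in electronic energy, in the gas phase, at ωB97M-V/def2-TZVP//B3LYP-D3(BJ)/def2-SVP. The path has a single stage.

Does the surrounding medium matter? Going from the gas phase to the SMD (solvation model based on density) continuum model of toluene at B3LYP-D3(BJ)/def2-SVP, in electronic energy, moves the barrier, counted from the reactant at its lowest located minimum, by 1.0 kcal/mol, which counts as about the same. For the polar case, going from the gas phase to the SMD (solvation model based on density) continuum model of acetonitrile at B3LYP-D3(BJ)/def2-SVP, in electronic energy, raises the barrier, counted from the reactant at its lowest located minimum, by 1.5 kcal/mol.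

Now take the height of the climb itself, across the methods you have available. The barrier in electronic energy above the reactant at its lowest located minimum in the gas phase, always with the saddle point and the minima on both sides as optimised at B3LYP-D3(BJ)/def2-SVP, comes to 27.5 kcal/mol at B3LYP-D3(BJ)/def2-SVP, 30.0 kcal/mol at M06-2X/6-311+G(d,p), 30.7 kcal/mol at M06-2X/6-31G(d), 29.7 kcal/mol at PBE0-D3(BJ)/def2-SVP and 30.6 kcal/mol at ωB97M-V/def2-TZVP. The blind forecast of 31.0 kcal/mol for the barrier in electronic energy above the reactant at its lowest located minimum at ωB97M-V/def2-TZVP//B3LYP-D3(BJ)/def2-SVP in the gas phase came out 0.4 kcal/mol too high, which counts as a hit.

What about the two ends of the step? The opening comes with a 0.6 kcal/mol reaction energy in electronic energy between the separate, relaxed molecules of the two sides at ωB97M-V/def2-TZVP//B3LYP-D3(BJ)/def2-SVP in the gas phase.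

Next, look at the bond that breaks. The optimised path runs from a C8-C7 distance of 1.58 Å at the reactant end of the path to a C8-C7 distance of 2.10 Å at the transition state. The forecast of 2.08 Å for C8-C7 came out 0.02 Å too short, which counts as a hit.

How do the atoms of that bond carry charge? Please note that the bond orders are of Wiberg's kind, in the IAO basis and the charges are IAO charges, at B3LYP-D3(BJ)/def2-SVP. The carbonyl carbon has 0.37 e on C8 at the reactant end of the path, set beside 0.39 e on C8 at the transition state. The quaternary carbon has 0.00 e on C7 at the reactant end of the path, set beside -0.03 e on C7 at the transition state.

How far has each bond come at the saddle point? The breaking bond shows a bond order of 0.40 for C8-C7, and C8-C7 stands at 58% of its change in bond order. Around the rest of the ring you find a bond order of 1.35 for C8-C2, a bond order of 1.29 for C1-C7 and a bond order of 1.37 for C2-C1. The blind forecast that the transition state would be central holds: the saddle point is central.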